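A: Start with what is drawn. In `C=[C:7]=[CH:3][NH:9][O:5][CH3:8]` the methyl carbon C8 hangs on oxygen O5, O5 is bonded to nitrogen N9, and N9 carries one hydrogen and sits on C3. C3 is one end of an allene whose central carbon is C7; beyond C7 lies a terminal methylene group.

B: And the product?

A: `C=[C:7](/[CH:3]=[NH+:9]\[O-:5])[CH3:8]`. The methyl group now stands on C7, O5 is a formally negative oxide, and N9 is formally positive. The terminal methylene end is untouched.

B: So which bonds must change?

A: C8-C7 forms. C8-O5 breaks. C3-C7 drops to a single bond, and N9-C3 rises to a double bond. The reacting atoms C8, O5, N9, C3 and C7 make a ring of five atoms at the transition state.

B: What would one expect from that, with no numbers at hand?

A: The forecaster reasoned that a methyl group should be a poor migrator. It reasoned that a methyl carbon would have to hold both partners at once with a single orbital, and that it would have no lone pair to ease the partly bonded state. The forecaster thought that a stable product would pull the climb down somewhat, yet it still expected a demanding one.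

B: And the sequence?

A: The forecaster argued that the bond to oxygen should loosen before the methyl carbon could reach its new partner. It expected the allene to reorganise while the methyl group would be in flight, so the transition state should be central. The forecaster pictured a single stage, and it expected no intermediate.

B: Then let us walk the path. Conventions, please.

A: Throughout, energies are given in electronic energy at B3LYP-D3(BJ)/def2-SVP in the gas phase, unless something else is named, and a barrier is counted from the minimum at the reactant end of the path. Also, the charges are IAO charges and the bond orders are of Wiberg's kind, in the IAO basis.

B: Where does the methyl carbon stand near the reactant end of the stretch?

A: Look at its two contacts there: 2% into the stretch of the path in which the bonds change, the electronic energy at B3LYP-D3(BJ)/def2-SVP in the gas phase stands at 18.7 kcal/mol above the minimum at the reactant end of the path; C8-C7 is 2.62 Å long (bond order 0.03), C8-O5 is 1.61 Å long (0.89).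

B: Next I want a point near the top, with the same two contacts in view.

A: In the calculation, 51% into that stretch the energy stands at 46.1 kcal/mol; C8-C7 is 2.26 Å long (bond order 0.48), C8-O5 is 2.08 Å long (0.39).

B: Where exactly is the top?

A: On the location, the transition state lies at 44% of the stretch of the path in which the bonds change. The blind forecast that the transition state would be central holds: judged by how far the bond changes have come, the transition state is central.

B: How high is it?

A: The path's own summit amounts to a barrier of 47.2 kcal/mol in electronic energy above the minimum at the reactant end of the path at B3LYP-D3(BJ)/def2-SVP in the gas phase. Single points on the same geometries yield a barrier of 52.7 kcal/mol in electronic energy above the minimum at the reactant end of the path at ωB97M-V/def2-TZVP//B3LYP-D3(BJ)/def2-SVP in the gas phase.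

B: And against the estimate made from the structures?

A: The blind forecast of 40.0 kcal/mol for the barrier in electronic energy above the minimum at the reactant end of the path at B3LYP-D3(BJ)/def2-SVP in the gas phase came out 7.2 kcal/mol too low.

B: Is there any pause on the way across?

A: As to the form of the path, the blind forecast that the path would run in one stage holds: along the path the bonds change in one stage.

B: That leaves the two bonds at C8. Where does each pass its midpoint?

A: For the one to oxygen, C8-O5 reaches half of its change at 44% of the stretch of the path in which the bonds change. For the one to carbon, C8-C7 reaches half of its change at 53% of that stretch.

B: Now the sequence.

A: The blind forecast that C8-O5 would change before C8-C7 along the path has the numbers leaning in its favour: they put C8-O5 ahead, though not by enough on every measure for a firm call.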